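Which groups sit at the reacting atoms, and what do the two sides look like? The step as drawn is `C/[N+:4]([CH2-:3])=[CH:8]\C#N.C[C:2](C=O)=[CH2:6]>>C[N:4]1[CH2:3][C@:2](C)(C=O)[CH2:6][C@H:8]1C#N`. As drawn, from left to right, this step is a 1,3-dipolar cycloaddition of an azomethine ylide to an alkene.

What is each molecule on the left? The ylide is `[CH2-:3]/[N+:4](C)=[CH:8]/C#N`: N4 carries a methyl group and a positive formal charge, C3 is a methylene carbon with a negative formal charge, and C8, joined to N4 by a double bond, carries one hydrogen and a cyano group. The alkene is `[CH2:6]=[C:2](C)C=O`: C6 is its methylene end, and C2, joined to C6 by a double bond, carries a methyl group and a formyl group.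

What stands on the right? There is one molecule, `C[N:4]1[CH2:3][C@:2](C)(C=O)[CH2:6][C@H:8]1C#N`, a ring of five atoms in the order N4, C3, C2, C6, C8, with no formal charge on any atom. C2 and C8 are each drawn with a defined configuration.

Which bonds differ between the two sides? Two bonds are new, C8-C6 and C3-C2, and each joins a carbon of the ylide to a carbon of the alkene. None is gone. C8-N4 drops to a single bond, and C6-C2 drops to a single bond.

A reaction energy is the difference between the separate, relaxed molecules of the two sides; the two levels differ in how the energy is computed, not in the structures: the geometries are those of B3LYP-D3(BJ)/def2-SVP; the energies are electronic, in the gas phase. At M06-2X/def2-TZVP this step's reaction energy is -55.8 kcal/mol; at ωB97M-V/def2-TZVP it is -60.8 kcal/mol: a shift of -5.0 kcal/mol. Among the 449 steps counted for this class, shifts run from -5.3 kcal/mol to -3.6 kcal/mol in eight cases of ten, with a median of -4.5 kcal/mol; this step is among those counted and lies inside that span. On a further step of the class, its reaction energy at M06-2X/def2-TZVP less 4.5 kcal/mol stands for the one at ωB97M-V/def2-TZVP, give or take 0.9 kcal/mol (how far that span reaches from its median); the margin tells how well the one level can stand in for the other in this class, not how accurate either is. For this step the rule yields -55.8 kcal/mol less 4.5 kcal/mol, that is -60.3 kcal/mol; the value computed at ωB97M-V/def2-TZVP is -60.8 kcal/mol, 0.5 kcal/mol away, inside the margin.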